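Two six-membered rings are drawn here, `N#CC[C@@H:8]1[CH:2]=[CH:4][CH2:5][N:9]=[N:6]1` and `[CH:4]1=[CH:2][C@H:8](c2ccoc2)[N:6]=[N:9][CH2:5]1`, each with a nitrogen-nitrogen double bond between N6 and N9 and a carbon-carbon double bond between C2 and C4. What differs is the group on C8: a cyanomethyl group in one, a 3-furyl ring in the other. C8 is itself a reacting atom: C8-N6 breaks. C5 bears only hydrogens, and C5-N9 breaks too. In the same step dinitrogen leaves, N6-N9 rises to a triple bond, C8-C2 rises to a double bond, C4-C5 rises to a double bond and C2-C4 drops to a single bond. The products are the dienes `C=C/C=C/CC#N` and `C=C/C=C/c1ccoc1`.

What should the group on C8 do to the barrier? The forecaster reasoned that the 3-furyl ring would conjugate with the double bond developing at C8. The cyano group was thought to be insulated from C8 by the methylene carbon. The forecaster expected the cyanomethyl member to behave like an alkyl-substituted parent. The forecaster expected the 3-furyl member to have the lower barrier, and it guessed a figure for the gap.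

Unless something else is named, an energy here is an electronic energy at ωB97M-V/def2-TZVP on geometries from B3LYP-D3(BJ)/def2-SVP in the gas phase, and a barrier is counted from the reactant at its lowest located minimum. Concerning the order of the two members, the blind forecast that the 3-furyl member would have the lower barrier holds: the barrier in electronic energy above the reactant at its lowest located minimum at ωB97M-V/def2-TZVP//B3LYP-D3(BJ)/def2-SVP in the gas phase for the cyanomethyl member, 12.9 kcal/mol, is higher than that for the 3-furyl member, 9.3 kcal/mol. Set side by side, the barrier in electronic energy above the reactant at its lowest located minimum at ωB97M-V/def2-TZVP//B3LYP-D3(BJ)/def2-SVP in the gas phase of the cyanomethyl member lies 3.6 kcal/mol above that of the 3-furyl member. The blind forecast of 2.5 kcal/mol for the gap by which the 3-furyl member would lie below the other, both barriers taken in electronic energy above the reactant at its lowest located minimum at ωB97M-V/def2-TZVP//B3LYP-D3(BJ)/def2-SVP in the gas phase, came out 1.1 kcal/mol too small, which counts as a hit.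

What does each transition state look like? The group stands on C8. The bond to ask about next is C8-N6, then C5-N9 at the other end of the nitrogen pair. The charges are IAO charges and the bond orders are of Wiberg's kind, in the IAO basis, at B3LYP-D3(BJ)/def2-SVP. C8-N6 and C5-N9 are about equally far along at the transition state of the cyanomethyl member.

How far have the breaking bonds come? The two breaking bonds have made 38% of their change in bond order on average at the transition state of the cyanomethyl member, and the two breaking bonds have made 33% of their change in bond order on average at the transition state of the 3-furyl member. How evenly do they change? The synchronicity at the transition state of the 3-furyl member, 0.78, is smaller than that at the transition state of the cyanomethyl member, 0.94. As for the position on the path, the transition state is early in both members.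

Where does charge sit among the reacting atoms? The calculation finds a charge of -0.07 e on C8 at the transition state of the cyanomethyl member, beside a charge of -0.09 e on C8 at the transition state of the 3-furyl member. The two members are about the same in the charge on C5, the charge on N9 and the charge on N6, all at the transition state.

Where does the step end? The reaction energy in electronic energy between the separate, relaxed molecules of the two sides at ωB97M-V/def2-TZVP//B3LYP-D3(BJ)/def2-SVP in the gas phase for the 3-furyl member, -42.2 kcal/mol, is lower than that for the cyanomethyl member, -36.7 kcal/mol.

How far does the pair of barriers hang on the method? The barrier in electronic energy above the reactant at its lowest located minimum at B3LYP-D3(BJ)/def2-SVP in the gas phase for the 3-furyl member, 5.8 kcal/mol, is lower than that for the cyanomethyl member, 9.4 kcal/mol.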